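`CC(C)O[C@@H:9]1[C:1](C)=[CH:3][S:2]1>>CC(C)O/[CH:9]=[C:1](\C)[CH:3]=[S:2]`

`CC(C)[C@@H:9]1[C:1](C)=[CH:3][S:2]1>>CC(C)/[CH:9]=[C:1](\C)[CH:3]=[S:2]`

The two reactions drawn here belong to one class: read from left to right, each is a four-electron ring opening of a 2H-thiete.

The single change between the two structures is the group on C9: the isopropoxy member has an isopropoxy group, bonded to C9 through oxygen, and the isopropyl member has an isopropyl group, bonded to C9 through carbon. Each starting molecule is a four-membered ring of C9, C1, C3 and S2, with a double bond between C1 and C3, a methyl group on C1, and one hydrogen each on C3 and C9. In both reactions S2-C9 breaks and the ring opens. C1-C9 rises to a double bond, S2-C3 rises to a double bond, and C3-C1 drops to a single bond. The changed group thus stands directly on an atom of the breaking bond. Each product is an open chain: a carbon-sulfur double bond at C3, then C1 with its methyl group, then a carbon-carbon double bond out to C9, which keeps its group.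

The two barriers have the same kind of zero: the reactant at its lowest located minimum; each structure is the one optimised in the gas phase, with the solvent model added by a single-point calculation; which barrier is the lower is said only for gaps over 1.0 kcal/mol; the numbers compared are electronic energies at B3LYP-D3(BJ)/def2-SVP. In the gas phase the barrier is 8.8 kcal/mol for the isopropoxy member and 23.4 kcal/mol for the isopropyl member; the isopropoxy member's is the lower by 14.6 kcal/mol. For the isopropoxy member the barrier in a conductor-like polarizable continuum model of toluene is 7.6 kcal/mol, for the isopropyl member it is 22.7 kcal/mol, a gap of 15.1 kcal/mol with the isopropoxy member as the lower. Going from the gas phase to the conductor-like model of toluene, the barrier of the isopropoxy member moves by -1.2 kcal/mol, that of the isopropyl member by -0.7 kcal/mol; the isopropyl member's barrier less the isopropoxy member's makes a gap of +14.6 kcal/mol before the change and of +15.1 kcal/mol after, a move of 0.5 kcal/mol. Over 114 counted pairs, made of 91 reactions of this class, a single barrier moves by a median of 0.6 kcal/mol, the gap of a pair by a median of 0.2 kcal/mol, signs left aside; eight of ten gaps stay within 0.5 kcal/mol; of the 72 pairs whose gap is called in the gas phase, the order in the conductor-like model of toluene is the same in 69, the reverse in none and too close to call in 3; this pair is one of those counted. Where a further pair of the class comes in, take the gap in the gas phase as the estimate of the gap in the conductor-like model of toluene, usually to within 0.5 kcal/mol; a barrier by itself moves by 0.6 kcal/mol in the median, at least twice as far as a gap (0.2 kcal/mol); what is counted is what the change of medium does to a pair's gap, not the error of the continuum model. This pair's own move of the gap, 0.5 kcal/mol, lies within the 0.5 kcal/mol that covers eight cases of ten; and the order stands: the lower barrier is the isopropoxy member's in the gas phase and in the conductor-like model of toluene.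

How often such an estimate holds was counted on some computed cases of the class; for further cases it may hold less often.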